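`C=C[C:5]#[N+:1][O-:4].C[C:7]1=[CH:3]CCCC1=O`

As drawn, a vinyl group sits on C5 of the nitrile oxide `C=C[C:5]#[N+:1][O-:4]`, and it is the sole substituent on that three-atom unit. C5 is triply bonded to N1, which carries a positive formal charge, and N1 is bonded to O4, which carries a negative one. The other partner, `C[C:7]1=[CH:3]CCCC1=O`, is a cyclohexenone: a six-membered carbon ring that holds a ketone and one ring double bond. That double bond joins C7 and C3. C7 carries a methyl group and is bonded directly to the carbonyl carbon. C3 carries one hydrogen and is bonded to a chain of three methylene groups that runs round to the carbonyl carbon.

The whole change is written `C=C[C:5]#[N+:1][O-:4].C[C:7]1=[CH:3]CCCC1=O>>C=C[C:5]1=[N:1][O:4][C@H:3]2CCCC(=O)[C@@:7]12C`. In this one step, the C5-C7 bond forms between the carbon of the three-atom unit and the methyl-bearing ring carbon, and the O4-C3 bond forms between its oxygen and the ring carbon that carries the hydrogen. C7-C3 drops to a single bond. C5-N1, drawn as a triple bond in the reactant, is drawn as a double bond in the product.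

The product `C=C[C:5]1=[N:1][O:4][C@H:3]2CCCC(=O)[C@@:7]12C` has a new ring of five atoms, C5, N1, O4, C3 and C7, and the formal charges on N1 and O4 are absent from it. The vinyl group stays on C5, now a ring carbon. The methyl group stays on C7, which is now bonded to four carbons: the methyl carbon, C5, C3 and the carbonyl carbon. C3 keeps its hydrogen and now bears O4. The ketone remains beside C7, and the six-membered ring remains, sharing C7 and C3 with the new ring. Both C3 and C7 are drawn as stereocentres.

This reaction's class has a card, which rests on 51 reactions of our own computing; each is, as drawn, a 1,3-dipolar cycloaddition of a nitrile oxide to an alkene, and has a path that joins its two ends; all of them pair a nitrile oxide with a cyclic enone, and vary in the group on the nitrile oxide's carbon and in the group on the double-bond carbon beside the carbonyl carbon of the cyclohexenone. At ωB97M-V/def2-TZVP//B3LYP-D3(BJ)/def2-SVP in the gas phase, all energies are electronic; a barrier counts from the separated molecules. Eight of ten barriers of the card lie between 8.6 kcal/mol and 14.5 kcal/mol; the median is 12.2 kcal/mol. How far such an estimate carries, the members show: left out in turn and given the median of the others, they are missed by 2.0 kcal/mol on the mean; for 57% of them the estimate lies within two kcal/mol. Left out in its turn, this reaction is given 12.2 kcal/mol. The calculation gives a barrier of 11.1 kcal/mol. Against the card's middle eight tenths this barrier lies inside the span. The estimate is 1.1 kcal/mol too high; this miss is smaller than the card's mean error, 2.0 kcal/mol. At the saddle point, C5-C7: between 2.12 Å and 2.28 Å in eight of ten of the card's reactions, 2.21 Å by the card's estimate, 2.23 Å in the calculation; O4-C3: between 2.20 Å and 2.56 Å in eight of ten of the card's reactions, 2.33 Å by the card's estimate, 2.20 Å in the calculation. The saddle point is early, judged by how far the bond changes have come.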